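Across `C/[N:4]=[C:3](\C)[O:6][C:7](=O)c1c(F)c(F)c(F)c(F)c1F>>C[N:4]([C:3](C)=[O:6])[C:7](=O)c1c(F)c(F)c(F)c(F)c1F`, the bond N4-C7 has to be made and the bond O6-C7 has to be broken. The step drawn here, read from left to right, is a Mumm rearrangement. The molecule on the left is an open chain built around C3, which carries a methyl group, a double bond to N4 and a single bond to O6. N4 is an imine nitrogen with a methyl group as its other substituent. O6 links C3 to C7, and C7 is a carbonyl carbon: beside O6 it holds a doubly bonded oxygen of its own and a pentafluorophenyl ring. Along the chain of reacting atoms, the order on the left is N4, C3, O6, C7, and N4 and C7 stand apart by two atoms, C3 and O6. The molecule on the right is an imide, and the order of the same atoms is O6, C3, N4, C7. N4 there has three single bonds to carbon: one to its methyl group, one to C3 and one to C7. C3 is the carbonyl carbon of an acetyl group, with O6 as its carbonyl oxygen, and C7 is the carbonyl carbon of a pentafluorobenzoyl group. C3-O6 rises to a double bond, and C3-N4 drops to a single bond. Each side of the step is one neutral molecule with no formal charge, and the two molecules are isomers. Electronic energies in the gas phase are used throughout; reaction energies are differences between the reactant and the product, each at its lowest located minimum; the geometries come from B3LYP-D3(BJ)/def2-SVP and stay the same at both levels. This step's reaction energy reads -19.4 kcal/mol at B3LYP-D3(BJ)/def2-SVP and -18.1 kcal/mol at B3LYP-D3(BJ)/def2-TZVP: a shift of +1.3 kcal/mol. Over 147 counted steps of this class, the same change of level shifts the reaction energy by +2.1 kcal/mol in the median, by +1.2 kcal/mol to +2.8 kcal/mol in eight of ten; this step is among those counted and lies inside that span. As to a further step of the class, the reaction energy at B3LYP-D3(BJ)/def2-TZVP is estimated as the one at B3LYP-D3(BJ)/def2-SVP plus 2.1 kcal/mol, usually to within 0.9 kcal/mol (how far the span above reaches from its median); that margin is on the change of level alone. On this step: -19.4 kcal/mol plus 2.1 kcal/mol gives -17.3 kcal/mol; the value computed at B3LYP-D3(BJ)/def2-TZVP is -18.1 kcal/mol; the difference, 0.8 kcal/mol, is inside the margin.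

How often such an estimate holds was counted on some computed cases of the class; for further cases it may hold less often.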